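`C[C:7](=[CH2:8])[CH2:1][S@@:6](C)=[N:4]C(=O)c1ccc(Br)cc1`

The question is how high the barrier of this step is and which numbers can stand under that name. S6 carries a methyl group and is double-bonded to N4, and it is joined to C7 through the methylene carbon C1. N4 carries a para-bromobenzoyl group, and C7 carries a methyl group and the methylene end C8. The reaction is `C[C:7](=[CH2:8])[CH2:1][S@@:6](C)=[N:4]C(=O)c1ccc(Br)cc1>>C[C:7]([CH2:8][N:4](C(=O)c1ccc(Br)cc1)[S:6]C)=[CH2:1]`. C8-N4 forms and C1-S6 breaks, while C7-C1 rises to a double bond and both C8-C7 and S6-N4 drop to single bonds.

The step drawn here, read from left to right, is a [2,3] rearrangement of an allyl sulfilimine to an N-allyl sulfenamide.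

The forecaster reasoned that the methyl group on C7 would stabilise partial positive charge on the allyl fragment and lower the barrier. It reasoned that the benzoyl group would temper the nucleophilicity of N4 and partly offset that gain. The forecaster concluded that these effects would leave a barrier typical of such rearrangements. The forecaster expected the step to release much energy. It reasoned that a charge-separated reactant with a weak sulfur-nitrogen double bond should give way to a neutral product with normal single bonds. The forecaster argued that the absence of solvent would amplify this driving force.

To put numbers on the step, the level is ωB97M-V/def2-TZVP//B3LYP-D3(BJ)/def2-SVP in the gas phase, the energies are given in electronic energy and a barrier is counted from the reactant at its lowest located minimum, unless something else is named. The calculation finds a barrier of 28.6 kcal/mol at ωB97M-V/def2-TZVP//B3LYP-D3(BJ)/def2-SVP in the gas phase, in electronic energy, above the reactant at its lowest located minimum. The blind forecast of 19.0 kcal/mol for the barrier in electronic energy above the reactant at its lowest located minimum at ωB97M-V/def2-TZVP//B3LYP-D3(BJ)/def2-SVP in the gas phase came out 9.6 kcal/mol too low.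

A second starting point stands beside this one, and it carries a barrier of 28.6 kcal/mol at ωB97M-V/def2-TZVP//B3LYP-D3(BJ)/def2-SVP in the gas phase, in electronic energy, above the minimum at the reactant end of the path.

The level of theory is the next thing to vary. One set of structures, the saddle point and the minima on both sides as optimised at B3LYP-D3(BJ)/def2-SVP, gives a barrier in electronic energy above the reactant at its lowest located minimum in the gas phase of 17.4 kcal/mol at B3LYP-D3(BJ)/def2-SVP, 19.8 kcal/mol at B3LYP/6-31G(d), 17.9 kcal/mol at B3LYP-D3(BJ)/6-31G(d), 28.0 kcal/mol at ωB97X-D/def2-TZVP and 28.6 kcal/mol at ωB97M-V/def2-TZVP. Measured against the level of the geometries, in electronic energy in the gas phase, the change from B3LYP-D3(BJ)/def2-SVP to B3LYP/6-31G(d)//B3LYP-D3(BJ)/def2-SVP raises the barrier, counted from the reactant at its lowest located minimum, by 2.4 kcal/mol. With the dispersion correction kept, in electronic energy in the gas phase, the change from B3LYP-D3(BJ)/def2-SVP to B3LYP-D3(BJ)/6-31G(d)//B3LYP-D3(BJ)/def2-SVP moves the barrier, counted from the reactant at its lowest located minimum, by 0.5 kcal/mol: the two values count as about the same. For the third comparison, in electronic energy in the gas phase, the change from B3LYP-D3(BJ)/def2-SVP to ωB97X-D/def2-TZVP//B3LYP-D3(BJ)/def2-SVP raises the barrier, counted from the reactant at its lowest located minimum, by 10.6 kcal/mol.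

Continuum solvent comes last. The barrier, counted from the reactant at its lowest located minimum, rises by 1.7 kcal/mol on the way from the gas phase into a conductor-like polarizable continuum model of acetonitrile, at B3LYP-D3(BJ)/def2-SVP, in electronic energy, and the barrier, counted from the reactant at its lowest located minimum, moves by 0.8 kcal/mol on the way from the gas phase into the SMD (solvation model based on density) continuum model of acetonitrile, at B3LYP-D3(BJ)/def2-SVP, in electronic energy: the two values count as about the same. With the other medium, the barrier, counted from the reactant at its lowest located minimum, moves by 0.9 kcal/mol on the way from the gas phase into a conductor-like polarizable continuum model of toluene, at B3LYP-D3(BJ)/def2-SVP, in electronic energy: the two values count as about the same, and the barrier, counted from the reactant at its lowest located minimum, moves by 0.2 kcal/mol on the way from the gas phase into the SMD (solvation model based on density) continuum model of toluene, at B3LYP-D3(BJ)/def2-SVP, in electronic energy: the two values count as about the same.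

Where does the step lead? The step has a reaction energy of -16.0 kcal/mol at ωB97M-V/def2-TZVP//B3LYP-D3(BJ)/def2-SVP in the gas phase, in electronic energy, between the reactant and the product, each at its lowest located minimum. The blind forecast of -27.0 kcal/mol for the reaction energy in electronic energy between the reactant and the product, each at its lowest located minimum at ωB97M-V/def2-TZVP//B3LYP-D3(BJ)/def2-SVP in the gas phase came out 11.0 kcal/mol too low. The path has a reaction energy of -12.2 kcal/mol at ωB97M-V/def2-TZVP//B3LYP-D3(BJ)/def2-SVP in the gas phase, in electronic energy, between the minima at the two ends of the path. It also has a reaction energy of -18.1 kcal/mol at B3LYP-D3(BJ)/def2-SVP in the gas phase, in electronic energy, between the minima at the two ends of the path.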